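`C1CC[Se:2]C1.C[C:4](=[O:5])[O:1][OH:9]`

Which of the bonds Se2-O9, H9-O5, O9-H9 and O9-O1 have to be made and which broken in `C1CC[Se:2]C1.C[C:4](=[O:5])[O:1][OH:9]>>C1CC[Se:2](=[O:9])C1.C[C:4]([OH:5])=[O:1]`? The step drawn here, read from left to right, is an oxidation of a selenide to the selenoxide by a peracid. The selenide `C1CC[Se:2]C1` is a saturated ring of five atoms, four carbons and one selenium. That selenium is Se2, and as drawn it carries its two ring carbons, no oxygen and no formal charge. The peracid `C[C:4](=[O:5])[O:1][OH:9]` is built around C4, which bears a methyl group, O5 by a double bond and O1 by a single bond. O1 is linked to O9, and O9 carries H9. O9 passes from O1 to Se2: O9-O1 breaks, and Se2-O9 is a new bond, drawn double. H9 passes from O9 to O5: O9-H9 breaks and H9-O5 forms. The selenoxide `[O:9]=[Se:2]1CCCC1` has Se2 bonded to O9 and to the two ring carbons. The other product is the carboxylic acid `C[C:4]([OH:5])=[O:1]`, acetic acid. At C4, O1-C4 rises to a double bond and C4-O5 drops to a single bond. O1, the peroxide oxygen on the left, is the carbonyl oxygen on the right, and O5 is the hydroxyl oxygen. Only the level of the energy changes: the geometries are those of B3LYP-D3(BJ)/def2-SVP; a reaction energy is the difference between the separate, relaxed molecules of the two sides; the energies are electronic, in the gas phase. The reaction energy of this step is -23.3 kcal/mol at B3LYP/def2-SVP, -24.2 kcal/mol at B3LYP-D3(BJ)/def2-SVP, a shift of -0.9 kcal/mol. Over 36 counted steps of this class, the median shift is -1.0 kcal/mol and eight of ten fall between -1.5 kcal/mol and -0.8 kcal/mol; this step is among those counted and lies inside that span. For a further step in this class, take 1.0 kcal/mol off the value at B3LYP/def2-SVP, and the result estimates its reaction energy at B3LYP-D3(BJ)/def2-SVP; the margin is 0.5 kcal/mol (how far the span above reaches from its median); what the margin covers is the shift's spread among the counted steps, not the error of either level. For this step the rule yields -23.3 kcal/mol less 1.0 kcal/mol, that is -24.3 kcal/mol; the calculation at B3LYP-D3(BJ)/def2-SVP has -24.2 kcal/mol, 0.1 kcal/mol away, inside the margin.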